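Notes to self, starting from the drawing. The reacting carbons are the two ends of the terminal triple bond in `[CH:4]#[C:9]C(C)(C)OC(F)(F)F`: C4 carries the lone hydrogen, and C9 carries a tertiary carbon bearing two methyl groups and a trifluoromethoxy group. The other molecule, `Cl[B:6](Cl)[Cl:5]`, is boron trichloride, with three chlorines on B6, one of them labelled Cl5. With labels on the reacting atoms, the whole step reads `CC(C)(OC(F)(F)F)[C:9]#[CH:4].Cl[B:6](Cl)[Cl:5]>>CC(C)(OC(F)(F)F)/[C:9](=[CH:4]/[B:6](Cl)Cl)[Cl:5]`. The step drawn here, read from left to right, is a haloboration of an alkyne, boron and the halogen adding to one side over four centres.

The right-hand side is a single molecule, `CC(C)(OC(F)(F)F)/[C:9]([Cl:5])=[CH:4]/[B:6](Cl)Cl`, a chloroalkene with a dichloroboryl group, and it holds every atom of the two molecules on the left. Two bonds form and one breaks. C4-B6 is new and ties boron to the terminal carbon. C9-Cl5 is the second new bond and puts chlorine on the internal carbon. B6-Cl5 is lost, so the chlorine now on C9 is one that started on boron. B6 has three bonds on each side of the arrow: one of its chlorines has been exchanged for C4. C4-C9 is drawn triple on the left and double on the right. Across that double bond, the drawn product has B6 and Cl5 cis to each other, with the tertiary carbon trans to B6.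

For both reaction energies the reactant side's energy is taken off the product side's: a difference between the separate, relaxed molecules of the two sides; geometries, harmonic frequencies and energies are all computed at B3LYP-D3(BJ)/def2-SVP in the gas phase; throughout this class two molecules become one; 298.15 K, every species an ideal gas at 1 atm. For this step the calculation gives a reaction energy of -24.4 kcal/mol in electronic energy and of -10.4 kcal/mol in free energy: its correction is +14.0 kcal/mol. By itself the entropy term is +11.5 kcal/mol: of two molecules' translation and rotation only one molecule's is left in the product; the rest of the correction, +2.5 kcal/mol, is zero-point energy and thermal enthalpy. Class aside, over 22,021 computed steps in which two molecules become one, none larger than 28 non-hydrogen atoms, the corrections centre on a median of +18.1 kcal/mol, with four in five between +16.1 kcal/mol and +19.7 kcal/mol; for a similar step of a class not counted here: add 18.1 kcal/mol to its electronic reaction energy; margin 2.0 kcal/mol. That margin comes from the classes counted, most of them cycloadditions, and does not hold for every class: many steps that join two molecules add only about 15 kcal/mol. In this class by itself 62 steps are counted: a median correction of +13.7 kcal/mol, with four in five from +12.6 kcal/mol to +14.6 kcal/mol; the step told here stands inside that range. For a further step of the class: add 13.7 kcal/mol to its electronic reaction energy to obtain the one in free energy; margin 1.1 kcal/mol, that range's farthest reach from its median; a margin here is on the correction alone, not on the reaction energy's own accuracy. The coarser rule, worked on this step, gives -6.3 kcal/mol where the calculation has -10.4 kcal/mol: 4.1 kcal/mol apart, outside the coarser rule's margin of 2.0 kcal/mol. With the class's median instead, -24.4 kcal/mol plus 13.7 kcal/mol makes -10.7 kcal/mol, 0.3 kcal/mol away from the computed -10.4 kcal/mol, inside the class's margin of 1.1 kcal/mol; the nearer estimate is the class's.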